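How high is the barrier for this step, and what does its transition state look like: `C=[N:9][N:6](C)C.N[CH:4]=[O:5]>>C=[N:9][O:5][CH:4](N)[N:6](C)C`?

Looking at these two structures, the forecaster pictured a four-centre exchange. Before we follow that thought any further, let us read the drawing together, slowly. Partner A is `N[CH:4]=[O:5]`, which bears C4 and O5, and partner B is `C=[N:9][N:6](C)C`, which bears N6 and N9. In partner A, C4 carries an amino group and a hydrogen and is joined to O5 by a double bond. In partner B, N6 carries two methyl groups and is joined by a single bond to N9, and N9 is joined by a double bond to a methylene end. Compare the two sides of the arrow and you can list the changes: N6-C4 and N9-O5 form, N6-N9 breaks, and C4-O5 drops to a single bond. The reacting atoms C4, O5, N9 and N6 form a ring of four atoms at the transition state. Hold on to those four changes; everything below is about them.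

Now follow the reasoning that started from that picture. The forecaster reasoned that a four-membered cyclic array should force poor orbital overlap. It also reasoned that a strong pi bond and a sigma bond would have to be broken together. The amino group on C4 was thought to make that carbon less electrophilic, which would raise the cost. The lone pair on N6 might begin donating to C4, so that N6-C4 could start as a nucleophilic approach. The forecaster judged N9 a poor partner for O5, since O5 would have to act as a nucleophile toward a nitrogen already double-bonded to a methylene group. The forecaster concluded that the step would be costly, and it guessed one figure for the barrier. It also guessed a length for N6-C4 and one for N9-O5 at the transition state. The forecaster assumed the product to be roughly comparable in stability to the separated molecules, and it concluded that the transition state should sit near the middle of the path.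

Now to the calculation, one item at a time, beginning with the shape of the path. The path runs in one stage, and the saddle point has a single imaginary frequency of 485i cm-1.

Then take the new bonds one by one, looking at where each ends and where it stands at the saddle point. For N6-C4, compare an N6-C4 distance of 1.42 Å at the product end of the path with an N6-C4 distance of 1.52 Å at the transition state. The forecast of 1.95 Å for N6-C4 was 0.43 Å too long. For N9-O5, the optimised structures have an N9-O5 distance of 1.37 Å at the product end of the path and an N9-O5 distance of 2.10 Å at the transition state. The forecast of 1.85 Å for N9-O5 was 0.25 Å too short. The bond that breaks, N6-N9, shows an N6-N9 distance of 1.34 Å at the reactant end of the path and an N6-N9 distance of 2.00 Å at the transition state.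

How far has each bond travelled by that point? A word on the next quantities: the charges are IAO charges and the bond orders are of Wiberg's kind, in the IAO basis, at B3LYP-D3(BJ)/def2-SVP. The saddle point carries an N6-C4 bond order of 0.84 at the transition state, an N9-O5 bond order of 0.37 and an N6-N9 bond order of 0.49. Beside these stands a C4-O5 bond order of 1.16. Put as progress, N6-C4 stands at 80% of its change in bond order, N9-O5 stands at 35% of its change in bond order, and N6-N9 stands at 58% of its change in bond order. On average the three forming and breaking bonds stand at 58% of their change in bond order. The blind forecast that the transition state would be central holds: the saddle point is central.

Now the charges. Partner A has taken up 0.26 e of charge at the transition state, and partner B has given up 0.26 e of charge at the transition state. On the oxygen, look at O5 with a charge of -0.48 e at the reactant end of the path beside O5 with a charge of -0.57 e at the transition state. On the imine nitrogen, look at N9 with a charge of -0.17 e at the reactant end of the path beside N9 with a charge of -0.12 e at the transition state.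

What does it cost to bring the two partners into the shape of the saddle point? Before any energy, one convention: unless something else is named, an energy here is an electronic energy at ωB97M-V/def2-TZVP on geometries from B3LYP-D3(BJ)/def2-SVP in the gas phase, and a barrier is counted from the separated molecules. The electronic distortion energy of partner B at B3LYP-D3(BJ)/def2-SVP in the gas phase, 59.6 kcal/mol, is larger than that of partner A, 45.3 kcal/mol. The two distorted partners then meet with an electronic interaction energy of -34.8 kcal/mol between the two distorted partners at the transition state at B3LYP-D3(BJ)/def2-SVP in the gas phase. The 45.3 kcal/mol of electronic energy to distort partner A, the 59.6 kcal/mol of electronic energy to distort partner B and the electronic interaction energy of -34.8 kcal/mol between them add up to the barrier of 70.1 kcal/mol in electronic energy above the separated molecules at B3LYP-D3(BJ)/def2-SVP in the gas phase.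

And how high does the whole step stand? With the saddle point and the minima on both sides kept as optimised at B3LYP-D3(BJ)/def2-SVP, the barrier in electronic energy above the separated molecules in the gas phase comes to 70.1 kcal/mol at B3LYP-D3(BJ)/def2-SVP, 77.0 kcal/mol at M06-2X/def2-TZVP and 74.5 kcal/mol at ωB97M-V/def2-TZVP. The blind forecast of 57.0 kcal/mol for the barrier in electronic energy above the separated molecules at ωB97M-V/def2-TZVP//B3LYP-D3(BJ)/def2-SVP in the gas phase was 17.5 kcal/mol too low.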